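Question: which bonds change in `Br[C:8]#[N+:7][O-:6].C[C:4](C)=[CH:9]Cl>>C[C:4]1(C)[C:8](Br)=[N:7][O:6][C@@H:9]1Cl`, and what barrier does the step carry?

In `Br[C:8]#[N+:7][O-:6]` the bromine sits on C8. C8 is triply bonded to N7, and N7, which bears the formal positive charge, is singly bonded to O6, which bears the formal negative charge. This is a nitrile oxide, a chain of three atoms with C8 and O6 as its two ends. In `C[C:4](C)=[CH:9]Cl` two methyl groups sit on C4, a chlorine and a hydrogen sit on C9, and a double bond joins C4 and C9.

The chain offers two ends and the double bond offers two atoms, so a ring of five can close. The product as drawn, `C[C:4]1(C)[C:8](Br)=[N:7][O:6][C@@H:9]1Cl`, tells which end goes where: C8 is joined to C4, and O6 is joined to C9. The carbon with the bromine therefore stands next to the carbon with the two methyl groups, and the oxygen stands next to the carbon with the chlorine. The ring runs C4, C8, N7, O6, C9 and back to C4.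

Now the bonds. C8-C4 forms and O6-C9 forms, two new bonds in the same step. C8-N7 drops to a double bond, and C4-C9 drops to a single bond. The bromine stays on C8 and the chlorine stays on C9, so nothing leaves. C8 goes from two neighbours to three: the bromine, N7 and C4. O6 goes from one neighbour to two: N7 and C9. The product bears no formal charges, those on N7 and O6 being gone. C9 now carries four different groups, namely hydrogen, chlorine, O6 and C4, and the product is drawn with one configuration at that centre.

At the transition state C4, C8, N7, O6 and C9 form a ring of five atoms.

Energies are electronic, at B3LYP-D3(BJ)/def2-SVP; the barrier is counted from the complex of the two partners; each number in a solvent rests on single points at the gas-phase geometries and is set against the gas phase; 0.5 kcal/mol or less counts as about the same.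

The calculation finds a barrier of 15.1 kcal/mol in the gas phase for this step.

With the conductor-like model, acetonitrile raises the barrier by 0.5 kcal/mol; toluene raises it by 0.3 kcal/mol: both count as about the same as in the gas phase.

With SMD, acetonitrile lowers the barrier by 0.1 kcal/mol; toluene raises it by 0.2 kcal/mol: both count as about the same as in the gas phase.

The two continuum models part most for acetonitrile: SMD gives a barrier 0.6 kcal/mol lower than the conductor-like model.

By charge is meant the IAO charge.

The labelled atoms are, as drawn, C8 with its bromine, N7, O6, C4 with its two methyl groups and C9 with its chlorine; at them C8-C4 and O6-C9 form, C8-N7 drops to a double bond and C4-C9 drops to a single bond.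

The labelled atoms bear 0.26 e less charge, whatever its sign, at the transition state than at the reactant end of the path.

Take 100 steps computed alike whose labelled atoms bear over 0.10 e less charge, signs aside, at the transition state: acetonitrile in the conductor-like model lowers the barrier in 31 of them, leaves it about the same in 36 and raises it in 33; this step is among the 36 with about the same barrier; in SMD acetonitrile leaves this step's barrier about the same.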